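`[C@@H:8]1([OH:1])[C@H:6]([CH3:3])[O:9][C@@H:4]([C@@H:7]([OH:5])[C@@H:10]1[OH:2])[n:11]1cc(nn1)COC1=CC(=O)c2ccccc2C1=O`

The ring C6-C8-C10-C7-C4-O9 is the part that moves, and you asked what it pays to leave its chair. Here is the whole molecule: `[C@@H:8]1([OH:1])[C@H:6]([CH3:3])[O:9][C@@H:4]([C@@H:7]([OH:5])[C@@H:10]1[OH:2])[n:11]1cc(nn1)COC1=CC(=O)c2ccccc2C1=O`. A methyl group C3 sits on C6, the hydroxyl groups O1, O2 and O5 sit on C8, C10 and C7, and a triazole joins C4 through N11. A methylene and an ether oxygen tie that triazole to a naphthoquinone. A neural network potential named OrbMol v2 yielded both geometries and energies. The two minima are a chair and a twist-boat. The step is a tetrahydropyran ring moving out of its chair. In the chair, C3 on C6 is equatorial, O1 on C8 is axial, O2 on C10 is equatorial, O5 on C7 is equatorial and N11 on C4 is equatorial. The path starts from this chair, which need not be the lower one.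

The forecaster judged the starting chair very comfortable, with the neighbouring hydroxyls O1, O2 and O5 able to form a weak cooperative chain of hydrogen bonds around the ring. Leaving it meant passing a region where torsions about C8-C10 and C10-C7 became nearly eclipsed, and those oxygen-bearing carbons, with the bulky triazole on C4, seemed to set the barrier. O9 removed some torsional strain compared with an all-carbon ring, but the gauche oxygen pairs still had to distort and the chain had to stretch or break partway, which put the barrier near that of an ordinary ring of this kind, perhaps a little above it. In the twist-boat the forecaster pictured C3 or N11 pushed toward a flagpole-like site, with the triazole rotating to ease contact and perhaps accepting a hydrogen bond from O5 at a ring nitrogen. The hydroxyls were thought to find new partners and recover part of the loss, while the distant naphthoquinone stayed a spectator. Strain and this partial compensation seemed roughly to cancel, leaving the twist-boat at the usual gap above the chair.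

Barriers count from the first minimum, in gas-phase electronic energy, unless said otherwise. The calculation yields a 7.9 kcal/mol barrier in electronic energy, alongside a barrier of 8.4 kcal/mol in free energy at 298 K, low modes treated after Grimme. The barrier comes from one starting conformer. The forecast of 10.5 kcal/mol for the barrier in electronic energy ended up 2.6 kcal/mol too high. The end lies 5.9 kcal/mol above the start in electronic energy. The free energy of the step at 298 K comes to 6.6 kcal/mol. For end minus start in electronic energy the forecast stood at 6.0 kcal/mol, 0.1 kcal/mol too high. The twist-boat holds a return barrier of 2.0 kcal/mol in electronic energy. The potential aims to copy ωB97M-V in def2-TZVPD. In the chair the ring's puckering amplitude is 0.57 Å, at the top of the barrier 0.58 Å, in the twist-boat 0.76 Å. The inverted chair lies beyond this step and was left out.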